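The forecaster thought of the methyl groups before anything else. The step as drawn is `C[C:4](C)=[N+:3]=[N-:7].CC[CH:5]=[C:9](C)C>>CC[C@H:5]1[N:7]=[N:3][C:4](C)(C)[C:9]1(C)C`. As drawn, from left to right, this step is a 1,3-dipolar cycloaddition of a diazo compound to an alkene. Partner A is `C[C:4](C)=[N+:3]=[N-:7]`, which bears N3, C4 and N7, and partner B is `CC[CH:5]=[C:9](C)C`, which bears C5 and C9. N7 and C4 are the two ends of the three-atom chain of partner A, with N3 in the middle, and the drawing puts a formal plus on N3 and a formal minus on N7. C5 and C9 are the two ends of the double bond of partner B. C4 carries two methyl groups, and so does C9. N7 is a bare terminal nitrogen, and C5 bears an ethyl group and a hydrogen. The bonds that form are C4-C9 and N7-C5, and a ring of five atoms closes. C4-N3 drops to a single bond, and so does C9-C5.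

The forecaster reasoned that C4-C9 joins two fully substituted centres, so that bond should be slow to form and long at the transition state. The forecaster argued that the nitrogen end would meet far fewer groups, so N7-C5 should be clearly shorter and further developed. The forecaster assumed that this alkene would get no strong orbital help. It reasoned that the methyl pairs on C4 and C9 would add a clear penalty to the barrier. The methyl groups on C4 should help a little, but they should fall short of paying that penalty. The forecaster inferred a figure for the barrier from that balance. The forecaster concluded that the transition state would be central, because one bond would be well advanced and the other would have hardly begun.

A chemist reading the result wants three things from the calculation: where the atoms stand, what the climb costs, and what the saddle point looks like. Take the distances first. The optimised transition state has C4-C9 at 2.35 Å at the transition state. The forecast of 2.55 Å for C4-C9 came out 0.20 Å too long. On the nitrogen side, the same structure has N7-C5 at 2.21 Å. For this contact, the forecast of 2.15 Å for N7-C5 came out 0.06 Å too short, which counts as a hit. For scale, the finished ring has C4-C9 at 1.57 Å at the product end of the path and N7-C5 at 1.49 Å.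

Now the energy. The setting, unless another is named: electronic energy, ωB97M-V/def2-TZVP//B3LYP-D3(BJ)/def2-SVP, the gas phase, with a barrier measured from the separated molecules. Each molecule has to be bent out of its relaxed shape to reach the saddle point, and the two bent molecules then interact. For partner A the calculation gives an electronic distortion energy of partner A of 20.0 kcal/mol at B3LYP-D3(BJ)/def2-SVP in the gas phase. Partner B comes in with an electronic distortion energy of partner B of 12.3 kcal/mol at B3LYP-D3(BJ)/def2-SVP in the gas phase. Between them stands an electronic interaction energy of -18.1 kcal/mol between the two distorted partners at the transition state at B3LYP-D3(BJ)/def2-SVP in the gas phase. Next is the height of the pass. One figure for it is a barrier that comes to 14.1 kcal/mol in electronic energy above the separated molecules at B3LYP-D3(BJ)/def2-SVP in the gas phase. The figure to hold on to is a barrier that comes to 17.5 kcal/mol in electronic energy above the separated molecules at ωB97M-V/def2-TZVP//B3LYP-D3(BJ)/def2-SVP in the gas phase. The blind forecast of 23.0 kcal/mol for the barrier in electronic energy above the separated molecules at ωB97M-V/def2-TZVP//B3LYP-D3(BJ)/def2-SVP in the gas phase came out 5.5 kcal/mol too high. The whole step comes with a reaction energy of -41.3 kcal/mol in electronic energy between the separate, relaxed molecules of the two sides at ωB97M-V/def2-TZVP//B3LYP-D3(BJ)/def2-SVP in the gas phase.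

That leaves the look of the transition state, and for this the bonds themselves are the thing to read. The charges are IAO charges and the bond orders are of Wiberg's kind, in the IAO basis, at B3LYP-D3(BJ)/def2-SVP. The two new bonds appear as C4-C9 with a bond order of 0.32 at the transition state and N7-C5 with a bond order of 0.33. The bonds already present in the partners appear as C4-N3 with a bond order of 1.23, C9-C5 with a bond order of 1.51 and N3-N7 with a bond order of 2.24.

Charge is the next thing to check. Partner A has given up 0.05 e of charge at the transition state, and partner B has taken up 0.05 e of charge at the transition state. The reactant has C4 with a charge of -0.07 e at the reactant end of the path and N7 with a charge of -0.18 e. The transition state has C4 with a charge of 0.02 e at the transition state and N7 with a charge of -0.12 e.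

Back to the new bonds and the road they travel. The path has a single stage, and along the path C4-C9 and N7-C5 change together. C4-C9 has covered 34% of the way to its product bond order at the transition state, and N7-C5 has covered 33% of the way to its product bond order. At the transition state, C4-C9 and N7-C5 are about equally far along, with a synchronicity of 0.99 at the transition state. The two bonds are thus more evenly developed than in the blind forecast, which put N7-C5 clearly ahead. On average the two forming bonds stand at 34% of their change in bond order at the transition state. As for where the saddle point sits on the path, the blind forecast that the transition state would be central does not hold: this is an early transition state.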